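You are looking for the bonds to make and to break in `C[O:6][CH:1]1[NH:4][C:2]1(C)N>>[H]/[N:4]=[CH:1]\[C:2](C)(N)[O:6]C`. Its class: steps of two public data sets, computed anew, in which bonds between the same elements form, break and change their order in the same pattern.

What do you have to make? C2-O6 forms. What do you have to break? C2-N4 breaks, and C1-O6 breaks. And what becomes of the third side of the picture? C1-N4, drawn as a single bond in the reactant, rises to a double bond.

Now read the reactant with me. It is an aziridine: a three-membered ring of C1, C2 and N4, and N4 carries one hydrogen. What sits on the two ring carbons? C1 carries one hydrogen and a methoxy group, attached through O6. C2 carries a methyl group and an amino group, and it has no hydrogen of its own. You can see, then, that the two ring carbons are different, and that the oxygen starts out on the one with the hydrogen. Where does it have to end up? On its neighbour, the carbon with the methyl and amino groups. What about the methyl group of the methoxy group? It stays on O6 from start to finish, and O6 simply exchanges one carbon partner for another. Which atoms are involved, then? C1, C2, N4 and O6, and at the saddle point these reacting atoms form a ring of four atoms.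

C2-N4 is a ring bond, so the three-membered ring opens. What is new in the product? It is an open-chain imine: C1 keeps its hydrogen and is now doubly bonded to N4, and C2 now bears the methoxy group beside its methyl and amino groups.

The geometries come from B3LYP-D3(BJ)/def2-SVP; the barriers, electronic energies in the gas phase, count from the minimum at the reactant end of the path. From M06-2X/def2-TZVP to ωB97M-V/def2-TZVP this step's barrier goes from 46.9 kcal/mol to 43.1 kcal/mol: by -3.8 kcal/mol. In its class, 143 steps computed alike, the same change comes to -3.2 kcal/mol in the median and to between -3.8 kcal/mol and -2.0 kcal/mol in eight of ten: this step lies at the lower edge of that span. In eight of ten or more of these steps the class's median, added to the barrier at M06-2X/def2-TZVP, gave the barrier at ωB97M-V/def2-TZVP to within 1.2 kcal/mol: on a next step of the class computed alike allow for that much. On this step itself 46.9 kcal/mol with the median added gives 43.7 kcal/mol, 0.6 kcal/mol from the 43.1 kcal/mol at ωB97M-V/def2-TZVP: within that allowance; taken as it is, the barrier at M06-2X/def2-TZVP misses that at ωB97M-V/def2-TZVP by 3.8 kcal/mol; this step is one of the 143 steps counted.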